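`O[C:7]1([C:4]2(O)O[CH2:6]2)C[O:8]1`

The ring in which the bonds change at the saddle point has four atoms, C4, C6, O8 and C7, and the step is `O[C:7]1([C:4]2(O)O[CH2:6]2)C[O:8]1>>O[C:7]1=[C:4](O)O[CH2:6][O:8]C1`. The steps of one class all share one pattern of changing bonds between the same elements; in this step a carbon-oxygen bond forms, a carbon-carbon bond breaks, a carbon-oxygen bond breaks and a carbon-carbon single bond becomes a double bond; the members are steps that start from one molecule, taken from two public data sets and computed anew. Of a structure only the changing bonds, and which of them have an atom in common, decide on membership; 10 non-hydrogen atoms is the largest member's size.

The reactant holds two three-membered rings, each made of two carbons and one oxygen, and a single bond between C4 and C7 links them. In one ring, C4 carries a hydroxyl group and is bonded to the ring oxygen and to C6, a methylene carbon that is bonded to the same oxygen. In the other ring, C7 carries a hydroxyl group and is bonded to O8 and to an unlabelled methylene carbon that is also bonded to O8. C4 and C7 bear no hydrogen. C6-O8 forms: the methylene carbon of the C4 ring now bonds to the oxygen of the C7 ring. C4-C6 breaks, and C7-O8 breaks, which opens both three-membered rings. C4-C7 rises to a double bond. The product has one six-membered ring with two oxygens, and C6 is bonded to both of them. C4 now bears its hydroxyl group, a ring oxygen and the double bond to C7, and C7 bears its hydroxyl group, the unlabelled methylene carbon and that double bond.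

In this class one molecule passes through the saddle point; level, geometries and harmonic frequencies: B3LYP-D3(BJ)/def2-SVP, gas phase; both barriers count from the minimum at the reactant end of the path. The energy that vibrations keep at absolute zero, the zero-point energy, differs between starting point and saddle point: that difference is added to the electronic barrier. For this step the calculation gives 66.2 kcal/mol in electronic energy and 64.1 kcal/mol with zero-point energy: its correction is -2.1 kcal/mol. Four in five of 325 counted steps of the class show a correction from -4.3 kcal/mol to -2.0 kcal/mol, median -3.1 kcal/mol; this step's correction lies inside that range. On a further step of the class take 3.1 kcal/mol off the electronic barrier and keep a margin of 1.2 kcal/mol: that held in at least four of five counted steps. Here: 66.2 kcal/mol less 3.1 kcal/mol leaves 63.1 kcal/mol, against 64.1 kcal/mol computed: 1.0 kcal/mol apart, inside the margin. On the same geometries the more reliable ωB97M-V/def2-TZVP gives this step an electronic barrier of 73.7 kcal/mol.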